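Student: In this step, `COC(=O)C[C:5]#[N+:6][S-:2].c1cncc([C:9]#[CH:8])c1>>COC(=O)C[c:5]1[n:6][s:2][c:9](-c2cccnc2)[cH:8]1`, what is each molecule, and which bonds are new on the product side?

Tutor: Begin with the groups at the reacting atoms. In `COC(=O)C[C:5]#[N+:6][S-:2]`, C5 bears a methylene group, and that methylene leads on to a methyl ester. N6 stands between C5 and S2, with a positive formal charge on N6 and a negative formal charge on S2, and S2 bears no further group. The partner `c1cncc([C:9]#[CH:8])c1` is a terminal alkyne: C8 bears one hydrogen, and C9 bears a pyridine ring, joined through the ring carbon meta to the ring nitrogen. The step drawn here, read from left to right, is a 1,3-dipolar cycloaddition of a nitrile sulfide to an alkyne.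

The right-hand side is a single molecule, `COC(=O)C[c:5]1[n:6][s:2][c:9](-c2cccnc2)[cH:8]1`, an isothiazole. Its ring has five members: one sulfur, one nitrogen and three carbons. Two bonds are new. C5-C8 joins the carbon bearing the methylene group to the alkyne carbon bearing hydrogen, and S2-C9 joins the sulfur to the alkyne carbon bearing the pyridine ring. No connection between two atoms on the left is gone on the right. C5-N6 and C8-C9 are both drawn triple on the left, and both are ring bonds on the right; written with alternating single and double bonds, the ring has each of them double. The product carries neither of the two formal charges.

Each reaction energy is taken between the separate, relaxed molecules of the two sides; the geometries come from B3LYP-D3(BJ)/def2-SVP and stay the same at both levels; the comparison is of electronic energies in the gas phase.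

The reaction energy of this step is -76.0 kcal/mol at B3LYP/def2-SVP, -84.2 kcal/mol at B3LYP-D3(BJ)/def2-SVP; that is a shift of -8.2 kcal/mol.

For this class (396 counted steps), the median shift is -8.8 kcal/mol and eight of ten fall between -10.6 kcal/mol and -7.0 kcal/mol; this step is among those counted and lies inside that span.

For a further step in this class, its reaction energy at B3LYP/def2-SVP less 8.8 kcal/mol stands for the one at B3LYP-D3(BJ)/def2-SVP; 1.8 kcal/mol is the margin (how far that span reaches from its median); it is the shift's spread that the margin measures: how near either level comes to the true value is another matter.

Applied to this step, the rule turns -76.0 kcal/mol into -84.8 kcal/mol (less 8.8 kcal/mol); the value computed at B3LYP-D3(BJ)/def2-SVP is -84.2 kcal/mol; the difference, 0.6 kcal/mol, is inside the margin.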